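On seeing the structures, the forecaster thought of a ring contraction. The reactant `C[c:4]1o[c:8](=O)[nH:1][c:2]1O` is a ring of five atoms, and the product `[H]/[N:1]=[C:2](\O)[C@@:4]1(C)O[C:8]1=O` holds a ring of three atoms. N1-C8 breaks and C8-C4 forms, so the carbonyl carbon C8 passes from nitrogen to the carbon that bears the methyl group. N1 keeps its hydrogen and ends outside the small ring.

What would this cost? The forecaster reasoned that the reactant is a flat, delocalised ring in which the nitrogen lone pair, the carbonyl group and the enol are conjugated. It reasoned that giving up the bond from nitrogen to the carbonyl carbon would forfeit that stabilisation. The product was expected to lie high in energy, since the forecaster pictured an ester carbonyl forced into a very small ring next to a quaternary carbon. The methyl and hydroxyl groups were thought to help a little, and the forecaster judged that they would not make up for the cost. A very high barrier was therefore expected.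

Where would the saddle point lie? The forecaster argued that a product so high in energy should pull the transition state toward itself. It expected the breaking bond to be stretched a long way, and it expected the new carbon-carbon bond to be substantially made.

Now the geometry of the optimised saddle point, where the reacting atoms form a ring of four atoms and the vibrational analysis has a single imaginary frequency of 668i cm-1. For the new bond the calculation finds C8-C4 measuring 1.75 Å at the transition state, against C8-C4 measuring 1.46 Å at the product end of the path. The blind forecast of 1.90 Å for C8-C4 at the transition state came out 0.15 Å too long, which counts as a hit.

The breaking bond starts with N1-C8 measuring 1.38 Å at the reactant end of the path, and the saddle point has N1-C8 measuring 1.85 Å at the transition state. On this distance, the forecast of 2.00 Å for N1-C8 came out 0.15 Å too long, which counts as a hit.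

How high is the climb? A convention comes beforehand: unless something else is named, an energy here is an electronic energy at ωB97M-V/def2-TZVP on geometries from B3LYP-D3(BJ)/def2-SVP in the gas phase, and a barrier is counted from the minimum at the reactant end of the path. The product end is reached with a reaction energy in electronic energy between the minima at the two ends of the path at ωB97M-V/def2-TZVP//B3LYP-D3(BJ)/def2-SVP in the gas phase that comes to 33.2 kcal/mol. Two other functionals were tried on the same geometries; one yields a 73.2 kcal/mol barrier in electronic energy above the minimum at the reactant end of the path at B3LYP-D3(BJ)/def2-SVP in the gas phase. The other yields a 72.9 kcal/mol barrier in electronic energy above the minimum at the reactant end of the path at M06-2X/def2-TZVP//B3LYP-D3(BJ)/def2-SVP in the gas phase. The reference functional returns a 71.2 kcal/mol barrier in electronic energy above the minimum at the reactant end of the path at ωB97M-V/def2-TZVP//B3LYP-D3(BJ)/def2-SVP in the gas phase. As to that height, the blind forecast of 50.0 kcal/mol for the barrier in electronic energy above the minimum at the reactant end of the path at ωB97M-V/def2-TZVP//B3LYP-D3(BJ)/def2-SVP in the gas phase came out 21.2 kcal/mol too low.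

How far have the bonds come at the top? A word on terms: by bond order is meant the Wiberg bond order in the IAO basis, by charge the IAO charge, at B3LYP-D3(BJ)/def2-SVP. In these terms C8-C4 has made 48% of its change in bond order at the transition state, and N1-C8 has made 59% of its change in bond order. On average the two forming and breaking bonds stand at 54% of their change in bond order. The two flanking bonds show a bond order of 1.49 for N1-C2 and a bond order of 1.18 for C2-C4. Along the path the bonds change in one stage, with a synchronicity of 0.90 at the transition state. Concerning the place of the saddle point on the path, the blind forecast that the transition state would be late does not hold: the saddle point is central.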